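In `C/[N+:6]([CH2-:9])=[CH:2]/C#N.C[C:4]#[CH:3]>>C[N:6]1[CH2:9][C:4](C)=[CH:3][C@@H:2]1C#N`, the bonds to be made are C2-C3 and C9-C4.

As drawn, from left to right, this step is a 1,3-dipolar cycloaddition of an azomethine ylide to an alkyne.

What are the two molecules? The ylide `[CH2-:9]/[N+:6](C)=[CH:2]\C#N` is an open chain. C9 is a methylene end with a formal negative charge, bonded to N6. N6 bears a methyl group and a formal positive charge and is double-bonded to C2, and C2 bears one hydrogen and the cyano group. The alkyne `[CH:3]#[C:4]C` is propyne: C3 is its terminal carbon, with one hydrogen, and C4 bears a methyl group.

What happens to the alkyne? C3-C4 drops from a triple to a double bond.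

What is new in the product `C[C:4]1=[CH:3][C@H:2](C#N)[N:6](C)[CH2:9]1`? It has a five-membered ring of N6, C9, C4, C3 and C2. N6 now has three single bonds and no charge, and C2 is a stereocentre.

The two barriers told here count from the separated molecules; in this class two molecules meet at the saddle point; all at B3LYP-D3(BJ)/def2-SVP in the gas phase, the geometries and harmonic frequencies too. To the electronic barrier is added the change in zero-point energy, the energy that a molecule's vibrations keep even at absolute zero.

With zero-point energy the barrier of this step reads 4.9 kcal/mol, in electronic energy 3.4 kcal/mol: they differ by the correction, +1.5 kcal/mol. Among 56 steps of this class the correction runs from +0.9 kcal/mol to +1.5 kcal/mol in four cases of five, with +1.2 kcal/mol as its median; the step told here lies at the upper end of that range.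

Adding 1.2 kcal/mol to the electronic barrier of each of these steps gave the one with zero-point energy to within 0.3 kcal/mol in at least four cases in five: the margin to keep. Here: 4.6 kcal/mol by the sum, 4.9 kcal/mol by the calculation: 0.3 kcal/mol apart, inside the margin.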